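The bonds to be made and broken are named by the atom labels of the reaction as drawn: `CC/[CH:7]=[N+:9](/C)[O-:8].C[C:5]([N+](=O)[O-])=[CH2:2]>>CC[C@H:7]1[N:9](C)[O:8][C@:5](C)([N+](=O)[O-])[CH2:2]1`. As drawn, from left to right, this step is a 1,3-dipolar cycloaddition of a nitrone to an alkene. The nitrone `CC/[CH:7]=[N+:9](/C)[O-:8]` carries its reacting atoms in a chain of three: C7, N9 and O8. C7 bears one hydrogen and an ethyl group and is joined by a double bond to N9. N9 bears a methyl group and a formal positive charge, and O8 is a terminal oxygen on N9 with a formal negative charge. The alkene `C[C:5]([N+](=O)[O-])=[CH2:2]` brings C2 and C5, joined by a double bond. C2 is a methylene end with two hydrogens. C5 bears a methyl group, a nitro group and no hydrogen. Two bonds form: C7-C2 joins the carbon end of the nitrone to the methylene end of the alkene, and O8-C5 joins the oxygen to the substituted carbon of the alkene. No pair of bonded atoms parts in this step. C7-N9 drops to a single bond, and C2-C5 drops to a single bond. N9-O8 is drawn as a single bond on both sides, and the formal charges on N9 and O8 are absent from the product. The product has a new five-membered ring of C7, N9, O8, C5 and C2, with one nitrogen, one oxygen and three carbons. In it C7 bears the ethyl group and one hydrogen, N9 the methyl group, and C5 the methyl and nitro groups; C7 and C5 are stereocentres of defined configuration. At the saddle point the reacting atoms form a ring of five atoms, and the transition state is endo. On geometries from B3LYP-D3(BJ)/def2-SVP throughout: electronic energies in the gas phase, with barriers from the complex of the two partners. From the separated molecules this step's barrier at B3LYP-D3(BJ)/def2-SVP reads 1.4 kcal/mol; they first bind to a complex 10.6 kcal/mol below them, and from that complex the barriers here are counted. The depth of the complex is no sharp number here: in a double-zeta basis close partners borrow each other's basis functions, and that lowers both the complex and the transition state by a few kcal/mol against the separated molecules. The barrier of this step: 12.0 kcal/mol at B3LYP-D3(BJ)/def2-SVP; 15.0 kcal/mol at B3LYP-D3(BJ)/def2-TZVP; the move, +3.0 kcal/mol. The class's own record, 386 steps computed alike: a median move of +2.5 kcal/mol, eight of ten from +1.7 kcal/mol to +3.1 kcal/mol: this step lies inside that span. The barrier at B3LYP-D3(BJ)/def2-SVP with the class's median added came within 0.8 kcal/mol of the barrier at B3LYP-D3(BJ)/def2-TZVP in eight of ten or more of these steps: allow for as much on a next step of the class. On this step itself 12.0 kcal/mol with the median added gives 14.5 kcal/mol, 0.5 kcal/mol from the 15.0 kcal/mol at B3LYP-D3(BJ)/def2-TZVP: within that allowance; without the median added the miss is 3.0 kcal/mol; this step is itself among the 386 steps counted.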